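Start with the drawing, and look at which groups sit on the reacting atoms: `C[C:3](=O)[N:7](C)/[CH:4]=[N:8]/c1cccnc1>>C[C:3](=O)[N:8](c1cccnc1)/[CH:4]=[N:7]/C`.

As drawn, from left to right, this step is a 1,3-shift of an acyl group between the two nitrogens of an amidine.

What do you find on N7 in the reactant? It carries three groups: a methyl group, the acetyl group through its carbonyl carbon C3, and C4. C3 itself bears the carbonyl oxygen and a methyl group. C4 carries one hydrogen and is joined to N7 by a single bond and to N8 by a double bond. And on N8? You find a pyridine ring, six-membered with one ring nitrogen, and N8 is attached to a ring carbon separated from that ring nitrogen by one carbon.

Which bonds change? C3-N7 breaks and C3-N8 forms. N7-C4 rises to a double bond, and C4-N8 drops to a single bond. The product is an amidine in which N8 carries the acetyl group and the pyridine ring, and N7 carries the methyl group and is doubly bonded to C4.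

The geometries are those optimised in the gas phase, and a solvent model enters by single-point energies on them; each barrier stands above the reactant at its lowest located minimum; the barriers told here are electronic energies, all at B3LYP-D3(BJ)/def2-SVP.

This step's barrier stands at 39.3 kcal/mol in the gas phase and at 38.6 kcal/mol in a conductor-like polarizable continuum model of acetonitrile, and the shift is -0.7 kcal/mol.

Across the 86 steps counted in this class, the median shift of the barrier is -2.1 kcal/mol; eight of ten lie between -3.8 kcal/mol and -0.8 kcal/mol; this step belongs to those counted and lies above that span.

For a further step that belongs to this class, the barrier in the conductor-like model of acetonitrile is estimated as the one in the gas phase less 2.1 kcal/mol, the margin being 1.7 kcal/mol (so far does the span reach from its median); that margin is on the change of medium alone; more than half of the median shift is margin here (1.7 kcal/mol of 2.1 kcal/mol): the direction carries to a further step, the size much less so.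

Worked through for this step, 39.3 kcal/mol less 2.1 kcal/mol equals 37.2 kcal/mol, and the calculation in the conductor-like model of acetonitrile has 38.6 kcal/mol; the gap, 1.4 kcal/mol, lies inside the margin; without the 2.1 kcal/mol of the rule the gap is 0.7 kcal/mol, the smaller of the two: here the 2.1 kcal/mol takes the estimate further off; the margin goes by the span's longer side, so a step past the end that lies nearer the median may still be inside it.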